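`CS[C:9](=[S:8])[O:7][C@@H:4](C)[CH2:5]CC=O`

Start with what the drawing settles. C4 carries a methyl group and the oxygen O7. O7 links C4 to C9, and C9 bears the thiocarbonyl sulfur S8 and a methylthio group. C5 stands next to C4 and carries H5 and a chain of two carbons ending in an aldehyde. As drawn, the step is `CS[C:9](=[S:8])[O:7][C@@H:4](C)[CH2:5]CC=O>>CS[C:9]([SH:8])=[O:7].C/[CH:4]=[CH:5]\CC=O`. As drawn, from left to right, this step is a Chugaev elimination.

What has to change? H5-S8 forms, while H5-C5 and C4-O7 break. C5-C4 gains double-bond character, O7-C9 rises to a double bond, and C9-S8 drops to a single bond. At the transition state the reacting atoms form a ring of six atoms.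

What might that cost? The forecaster reasoned that the methyl group on C4 would ease the elimination. It expected the cis arrangement of the methyl group and the chain to add a cost. It judged that these two effects would roughly cancel. The forecaster assumed that the aldehyde was too remote to matter. The change of a thiocarbonyl into a stronger carbonyl should favour the products. It expected the new sulfur-hydrogen bond to be weaker than the carbon-hydrogen bond lost. It concluded that the products should still lie below the reactant.

A height needs its terms first: energies are given in electronic energy at ωB97M-V/def2-TZVP//B3LYP-D3(BJ)/def2-SVP in the gas phase and a barrier is counted from the reactant at its lowest located minimum, unless something else is named. How high is the saddle point, then? The calculation arrives at a barrier that comes to 41.1 kcal/mol above the reactant at its lowest located minimum, in electronic energy at ωB97M-V/def2-TZVP//B3LYP-D3(BJ)/def2-SVP in the gas phase. On the climb itself, the blind forecast of 35.0 kcal/mol for the barrier in electronic energy above the reactant at its lowest located minimum at ωB97M-V/def2-TZVP//B3LYP-D3(BJ)/def2-SVP in the gas phase came out 6.1 kcal/mol too low.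

Is bare electronic energy the right measure? The first correction gives a barrier that comes to 36.7 kcal/mol above the reactant at its lowest located minimum, in electronic energy with zero-point energy at ωB97M-V/def2-TZVP//B3LYP-D3(BJ)/def2-SVP in the gas phase. Enthalpy comes next, with a barrier that comes to 37.0 kcal/mol above the reactant at its lowest located minimum, in enthalpy at ωB97M-V/def2-TZVP//B3LYP-D3(BJ)/def2-SVP in the gas phase. Going from electronic energy to enthalpy at B3LYP-D3(BJ)/def2-SVP in the gas phase lowers the barrier, counted from the reactant at its lowest located minimum, by 4.1 kcal/mol. And the free energy? Here the answer is a barrier that comes to 35.5 kcal/mol above the reactant at its lowest located minimum, in free energy (harmonic, 1 atm) at ωB97M-V/def2-TZVP//B3LYP-D3(BJ)/def2-SVP in the gas phase. Going from electronic energy to free energy (harmonic, 1 atm) at B3LYP-D3(BJ)/def2-SVP in the gas phase lowers the barrier, counted from the reactant at its lowest located minimum, by 5.6 kcal/mol. Does the handling of low modes matter? That treatment yields a barrier that comes to 36.1 kcal/mol above the reactant at its lowest located minimum, in free energy (low modes after Grimme, 1 atm) at ωB97M-V/def2-TZVP//B3LYP-D3(BJ)/def2-SVP in the gas phase.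

A standard state names the reference at which each species is taken, a gas at a fixed pressure and a dissolved species at a fixed molarity. The molar reference gives a barrier that comes to 35.5 kcal/mol above the reactant at its lowest located minimum, in free energy (harmonic, 1 M) at ωB97M-V/def2-TZVP//B3LYP-D3(BJ)/def2-SVP in the gas phase. With the low modes treated as well, the figure is a barrier that comes to 36.1 kcal/mol above the reactant at its lowest located minimum, in free energy (low modes after Grimme, 1 M) at ωB97M-V/def2-TZVP//B3LYP-D3(BJ)/def2-SVP in the gas phase.

From where is the climb counted? A second starting point exists, at the beginning of the path itself. From there comes a barrier that comes to 32.9 kcal/mol above the minimum at the reactant end of the path, in electronic energy at ωB97M-V/def2-TZVP//B3LYP-D3(BJ)/def2-SVP in the gas phase.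

Where does the step lead? The path closes with a 4.5 kcal/mol reaction energy between the minima at the two ends of the path, in electronic energy at ωB97M-V/def2-TZVP//B3LYP-D3(BJ)/def2-SVP in the gas phase. The calculation also has a 5.6 kcal/mol reaction energy between the minima at the two ends of the path, in electronic energy at B3LYP-D3(BJ)/def2-SVP in the gas phase. The separated products come with a 16.5 kcal/mol reaction energy between the separate, relaxed molecules of the two sides, in electronic energy at ωB97M-V/def2-TZVP//B3LYP-D3(BJ)/def2-SVP in the gas phase. Concerning the balance of the two sides, the blind forecast of -4.0 kcal/mol for the reaction energy in electronic energy between the separate, relaxed molecules of the two sides at ωB97M-V/def2-TZVP//B3LYP-D3(BJ)/def2-SVP in the gas phase came out 20.5 kcal/mol too low.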